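What bonds are made and broken in the step `CN(C)C(=O)C[CH2:2][c:6]1[n:1][o:7][c:8](=O)[o:3]1>>CN(C)C(=O)C[CH2:2][N:1]=[C:6]=[O:3].O=[C:8]=[O:7]`, and which molecules stand on its two sides?

The step drawn here, read from left to right, is a loss of carbon dioxide from a dioxazolone to an isocyanate (the Lossen type).

One bond forms, C2-N1, and three break: C2-C6, N1-O7 and C8-O3. The carbon C2 passes from C6 to N1. C6-O3 rises to a double bond, and O7-C8 rises to a double bond as well. The reactant is a five-membered ring carrying one side chain. Its ring atoms run from C6 through N1, O7, C8 and O3 and back to C6, with a double bond between C6 and N1 and an unlabelled carbonyl oxygen on C8. The side chain stands on C6: C2 is a methylene carbon joined to a second methylene carbon, and that one bears the carbonyl carbon of the dimethylamide group. The product side holds two separate molecules. One is the isocyanate `CN(C)C(=O)C[CH2:2][N:1]=[C:6]=[O:3]`, whose chain ends in C2, N1, C6 and O3 in a row. The other is carbon dioxide `O=[C:8]=[O:7]`, with C8 between O7 and the former carbonyl oxygen.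

One set of geometries, optimised at B3LYP-D3(BJ)/def2-SVP, serves both levels; a reaction energy is the difference between the separate, relaxed molecules of the two sides; electronic energies in the gas phase are used throughout. The reaction energy of this step is -38.9 kcal/mol at B3LYP-D3(BJ)/def2-SVP, -35.7 kcal/mol at ωB97M-V/def2-TZVP: the reaction energy shifts by +3.2 kcal/mol. In this class, with 256 steps counted, the median shift is +3.1 kcal/mol, with eight of ten between +2.8 kcal/mol and +3.5 kcal/mol; this step is among those counted and lies inside that span. As to a further step of the class, the class's rule gives that step's reaction energy at ωB97M-V/def2-TZVP as the one at B3LYP-D3(BJ)/def2-SVP plus 3.1 kcal/mol, give or take 0.4 kcal/mol (how far that span reaches from its median); it is the shift's spread that the margin measures: how near either level comes to the true value is another matter. This step by the rule: -38.9 kcal/mol plus 3.1 kcal/mol comes to -35.8 kcal/mol; at ωB97M-V/def2-TZVP the calculation gives -35.7 kcal/mol, a gap of 0.1 kcal/mol, inside the margin.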